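`C[Si](C)(C)C[CH2:8][CH2:1][O:9][C:6](C)=[O:4]`

Start with the ring of six reacting atoms, and trace it with me: H8, C8, C1, O9, C6, O4 and back to H8. You can find all six in this reactant: `C[Si](C)(C)C[CH2:8][CH2:1][O:9][C:6](C)=[O:4]`. The step as drawn is `C[Si](C)(C)C[CH2:8][CH2:1][O:9][C:6](C)=[O:4]>>C[C:6]([OH:4])=[O:9].C[Si](C)(C)C[CH:8]=[CH2:1]`. What has to happen? H8 passes from C8 to O4, in a single ring of atoms. H8-O4 forms, while H8-C8 and C1-O9 break. C8-C1 rises to a double bond, O9-C6 rises to a double bond, and C6-O4 drops to a single bond. Two molecules come out, a carboxylic acid, `CC(=O)O`, and an alkene, `C=CC[Si](C)(C)C`.

Now, what do we change? One group, the group on C8. In the first member it is (trimethylsilyl)methyl, as you saw; in the second it is oxazol-2-yl, in `C[C:6](=[O:4])[O:9][CH2:1][CH2:8]c1ncco1`, and the alkene becomes `[CH2:1]=[CH:8]c1ncco1`. Nothing else differs between the two reactants. Where does the group stand relative to the ring? Directly on C8, an atom at which a bond breaks. That leaves you with open questions. What does this one change do to the barrier? How far has each bond come at the transition state? Where does the charge sit on the reacting atoms?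

Take the energies now, and fix the convention: the level is ωB97M-V/def2-TZVP//B3LYP-D3(BJ)/def2-SVP in the gas phase and the energies are given in electronic energy, unless something else is named; a barrier is counted from the reactant at its lowest located minimum. How high are the two barriers? In the calculation, from the oxazol-2-yl member to the (trimethylsilyl)methyl member the barrier in electronic energy above the reactant at its lowest located minimum at ωB97M-V/def2-TZVP//B3LYP-D3(BJ)/def2-SVP in the gas phase goes up by 6.0 kcal/mol, from 46.5 kcal/mol to 52.5 kcal/mol.

On to the transition states, where by bond order is meant the Wiberg bond order in the IAO basis, by charge the IAO charge, at B3LYP-D3(BJ)/def2-SVP. Take H8-C8, the bond at the atom that carries the group: at the transition state of the oxazol-2-yl member, C1-O9 is less advanced than H8-C8. Then take H8-O4, the bond that forms: H8-O4 is further along than C1-O9 at the transition state of the oxazol-2-yl member. How do the two members look side by side? The two members are about the same in the mean share of their change in bond order that the three forming and breaking bonds have made, the charge on C1 and the synchronicity, all at the transition state. And the place of the saddle point on the path? The transition state is central in both members. Where does the step end, once the acid and the alkene have parted? For the two sides, the reaction energy in electronic energy between the separate, relaxed molecules of the two sides at ωB97M-V/def2-TZVP//B3LYP-D3(BJ)/def2-SVP in the gas phase for the oxazol-2-yl member, 16.1 kcal/mol, and that for the (trimethylsilyl)methyl member, 15.5 kcal/mol, are about the same.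

Now turn from bonds to atoms, and you have three to visit: C8, O9 and O4. What charge sits on C8, where the group stands? The charge on C8 at the transition state of the (trimethylsilyl)methyl member, -0.31 e, is more positive than that at the transition state of the oxazol-2-yl member, -0.39 e. What about O9, the oxygen that parts from C1? The charge on O9 at the transition state of the oxazol-2-yl member, -0.38 e, is more positive than that at the transition state of the (trimethylsilyl)methyl member, -0.46 e. And O4, the oxygen that takes up H8? The charge on O4 at the transition state of the (trimethylsilyl)methyl member, -0.48 e, is more negative than that at the transition state of the oxazol-2-yl member, -0.43 e.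

Does the charge on O4 go along with the barrier in this pair?

In this pair the lower barrier in electronic energy above the reactant at its lowest located minimum at ωB97M-V/def2-TZVP//B3LYP-D3(BJ)/def2-SVP in the gas phase goes with the less negative charge on O4 at the transition state.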